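Look with me at the step as drawn, `CC[N:1]=[N+:4]=[N-:7].Fc1cccc([C:8]#[CH:9])c1>>CC[n:1]1[n:4][n:7][c:8](-c2cccc(F)c2)[cH:9]1`. Start with what sits on each reacting atom. N1 carries the ethyl group, and besides that its only neighbour is N4. N4 is the middle atom of the chain of three nitrogens and bears the formal positive charge. N7 stands at the open end of that chain, with the formal negative charge and no substituent at all. Now the other molecule, `[CH:9]#[C:8]c1cccc(F)c1`. C8 and C9 share the triple bond. C8 carries the fluorophenyl ring, and C9 carries a single hydrogen and nothing else.

On the right of the arrow stands a ring of five atoms, `CC[n:1]1[cH:9][c:8](-c2cccc(F)c2)[n:7][n:4]1`. Walk around that ring and you pass three nitrogens and two carbons. Two bonds form: N1-C9 and N7-C8. So N1, with its ethyl group, ends up bonded to the carbon that has the hydrogen, and N7 to the carbon that has the fluorophenyl ring. N4 gains no new partner and stays between N1 and N7. C8 and C9 stay bonded to each other.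

As drawn, from left to right, this step is a 1,3-dipolar cycloaddition of an azide to an alkyne.

Before we walk along the path, you need two conventions. The level is B3LYP-D3(BJ)/def2-SVP in the gas phase, the energies are given in electronic energy and a barrier is counted from the complex of the two partners, unless something else is named. Bond orders are Wiberg bond orders in the IAO basis. Three things are open for you now: the height of the barrier, the place of the transition state, and the progress of the bond changes at that place.

How high is the barrier? The calculation gives a 19.9 kcal/mol barrier in electronic energy above the complex of the two partners at B3LYP-D3(BJ)/def2-SVP in the gas phase. Beside it stands a 23.6 kcal/mol barrier in electronic energy above the complex of the two partners at ωB97M-V/def2-TZVP//B3LYP-D3(BJ)/def2-SVP in the gas phase.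

Where does the transition state lie? The transition state lies at 29% of the stretch of the path in which the bonds change.

Now put your finger on N1 and C9, then on N7 and C8. 29% of the way along the stretch of the path in which the bonds change, the electronic energy at B3LYP-D3(BJ)/def2-SVP in the gas phase lies 19.9 kcal/mol above the complex of the two partners; N1-C9 measures 2.13 Å (bond order 0.30), N7-C8 measures 2.29 Å (0.26).

How far have the bond changes come there? Judged by how far the bond changes have come at the transition state, 21% on average (under 40% early, over 60% late), the transition state is early; the per cent of the stretch says where it lies on the way, which is another measure.

The path runs in one stage.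

Stay with N1-C9 and N7-C8, and go on along the path to the ring atoms you met in the drawing. 96% of the way along the stretch of the path in which the bonds change, the electronic energy at B3LYP-D3(BJ)/def2-SVP in the gas phase lies 50.7 kcal/mol below the complex of the two partners; N1-C9 measures 1.43 Å (bond order 1.19), N7-C8 measures 1.48 Å (1.18).

Mind you, at 96% of that stretch the path is not yet at its end: the energy there lies 20.4 kcal/mol above the minimum at the product end of the path. The step comes with a -71.1 kcal/mol reaction energy in electronic energy between the minima at the two ends of the path at B3LYP-D3(BJ)/def2-SVP in the gas phase.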